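`CO[C:8](=O)/[N:7]=[N:5]\C(C)[CH3:3]`

Student: When a paper quotes a barrier for this ring closure, how does the number depend on the level it was obtained at?

Tutor: Start with the bonds. C3-H3 breaks, N5-H3 forms and C3-N5 forms, all in the same step. The reactant `CO[C:8](=O)/[N:7]=[N:5]\C(C)[CH3:3]` carries an isopropyl group on N5, and C3 is one of its two methyl carbons. H3 leaves that carbon and ends up on N5, while C3 itself bonds to N5. In the product `CO/[C:8]([O-])=[N:7]/[N@H+:5]1[C@H](C)[CH2:3]1` a three-membered ring stands where the open chain was: N5, C3 and the carbon that bears the remaining methyl group. N5 now carries a formal positive charge. Outside the ring the drawing changes as well: N7-N5 drops to a single bond, C8-N7 rises to a double bond, and the oxygen that was the carbonyl oxygen of the methyl ester group ends singly bonded to C8 and takes the formal negative charge. At the saddle point C3, H3 and N5 form a ring of three reacting atoms, with a changing bond lying outside it.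

The saddle point and the minima on both sides of it were optimised at B3LYP-D3(BJ)/def2-SVP in the gas phase. Every other level named below is a single point on those geometries.

Before any energy, the convention: barriers are counted from the minimum at the reactant end of the path; unless something else is named they are given in electronic energy, in the gas phase, at B3LYP-D3(BJ)/def2-SVP.

Now your question splits in two. What does going from the geometry's own level to each of the other levels do to the barrier? And how high is the barrier at each of them?

The shifts come ahead of the barriers. For one of the two single-point levels, set against B3LYP-D3(BJ)/def2-SVP, M06-2X/def2-TZVP//B3LYP-D3(BJ)/def2-SVP raises the barrier, counted from the minimum at the reactant end of the path, by 5.9 kcal/mol, both in electronic energy in the gas phase. For the other one, set against B3LYP-D3(BJ)/def2-SVP, ωB97M-V/def2-TZVP//B3LYP-D3(BJ)/def2-SVP raises the barrier, counted from the minimum at the reactant end of the path, by 7.7 kcal/mol, both in electronic energy in the gas phase.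

Then the barriers themselves, taken in the same order of levels: on the geometries optimised at B3LYP-D3(BJ)/def2-SVP, the saddle point's and those of the minima on both sides, the barrier in electronic energy above the minimum at the reactant end of the path in the gas phase comes to 50.8 kcal/mol at B3LYP-D3(BJ)/def2-SVP, 56.8 kcal/mol at M06-2X/def2-TZVP and 58.6 kcal/mol at ωB97M-V/def2-TZVP.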